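The groups on and next to the reacting atoms can be read from the drawing: `[NH:6]=[CH2:4].[H]/N=[CH:7]\[CH:8](C=C)[NH2:9]>>[H]/[N:9]=[CH:8]\C=C.[H]/N=[CH:7]\[CH2:4][NH2:6]`. What changes in this step is this: a carbon-carbon bond forms, a hydrogen-nitrogen bond forms, a carbon-carbon bond breaks, a hydrogen-nitrogen bond breaks, a carbon-nitrogen single bond becomes a double bond and a carbon-nitrogen double bond becomes a single bond; the class of this step holds steps that start from two molecules, taken from a public data set and computed anew, that share one pattern of such changes with it. Membership goes by the changing bonds and by which of them share an atom, not by what else the molecules bear; the largest member has 10 non-hydrogen atoms. One molecule, `[CH2:4]=[NH:6]`, is an unsubstituted imine: C4 carries two hydrogens and a double bond to N6, and N6 carries one hydrogen. The other molecule, `[H]/N=[CH:7]\[CH:8]([NH2:9])C=C`, has two neighbouring carbons at its centre. C7 is an imine carbon, bearing one hydrogen and a double bond to a nitrogen with a hydrogen of its own. C8 bears one hydrogen, a vinyl group and the amino group of N9, and H9 is one of the two hydrogens on N9. C4-C7 forms and C7-C8 breaks, which moves C7 from C8 onto C4. H9 passes from N9 to N6: H9-N9 breaks and N6-H9 forms. C8-N9 rises to a double bond, and C4-N6 drops to a single bond. At the saddle point the reacting atoms form a ring of six atoms: C4, C7, C8, N9, H9 and N6. New in `[H]/[N:9]=[CH:8]\C=C` is the double bond between C8 and N9, and N9 now bears one hydrogen. New in `[H]/N=[CH:7]\[CH2:4][NH2:6]` is a methylene group, C4, between C7 and an amino group on N6. Measured from the separated molecules, the two barriers share one level, B3LYP-D3(BJ)/def2-SVP in the gas phase, which also gave geometries and harmonic frequencies; in this class two molecules meet at the saddle point. At absolute zero the vibrations still hold energy, the zero-point energy; its change up to the saddle point corrects the electronic barrier. For this step the calculation gives 43.6 kcal/mol in electronic energy and 42.4 kcal/mol with zero-point energy: its correction is -1.2 kcal/mol. Four in five of 91 counted steps of the class show a correction from -3.0 kcal/mol to -0.1 kcal/mol, median -1.6 kcal/mol; this step's correction lies inside that range. The rule to carry over: electronic barrier less 1.6 kcal/mol gives the barrier with zero-point energy, within 1.5 kcal/mol for at least four in five counted steps. Here: 43.6 kcal/mol less 1.6 kcal/mol leaves 42.0 kcal/mol, against 42.4 kcal/mol computed: 0.4 kcal/mol apart, inside the margin. This step's electronic barrier is better taken from ωB97M-V/def2-TZVP, which on the same geometries gives 57.1 kcal/mol.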